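Look at what sits on the reacting atoms in `C[N:3]1[C:2](=O)[CH2:9][C@H:6]1c1cccc(F)c1>>C[N:3]=[C:2]=O.Fc1cccc([CH:6]=[CH2:9])c1`. N3 carries a methyl group, C2 is the carbonyl carbon, C9 is a methylene, and C6 carries a hydrogen and a phenyl ring with fluorine in the meta position. The ring of the reactant has four atoms. Which bonds go? C9-C2 and C6-N3 break, C9-C6 rises to a double bond, and N3-C2 rises to a double bond.

The step drawn here, read from left to right, is a [2+2] cycloreversion of a beta-lactam to an alkene and an isocyanate.

What might you forecast from the structures alone? The forecaster reasoned that breaking an N-alkyl carbon-nitrogen bond and a carbon-carbon single bond in one step would cost a great deal. It expected the opening of the four-membered ring to repay only part of that cost. The forecaster reasoned that the aryl ring on C6 would give some help as C6-N3 stretches. For the overall energy, the forecaster reasoned that two sigma bonds would be traded for two pi bonds with the ring opened. It expected both products to be comfortable and the fragmentation to be uphill in electronic energy.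

Now to the calculation. Energies are given in electronic energy at ωB97M-V/def2-TZVP//B3LYP-D3(BJ)/def2-SVP in the gas phase, unless something else is named, and a barrier is counted from the reactant at its lowest located minimum. The saddle point stands at a barrier of 54.0 kcal/mol in electronic energy above the reactant at its lowest located minimum at ωB97M-V/def2-TZVP//B3LYP-D3(BJ)/def2-SVP in the gas phase. For the height of the climb, the blind forecast of 48.0 kcal/mol for the barrier in electronic energy above the reactant at its lowest located minimum at ωB97M-V/def2-TZVP//B3LYP-D3(BJ)/def2-SVP in the gas phase came out 6.0 kcal/mol too low. Between the two sides the calculation finds a reaction energy of 18.7 kcal/mol in electronic energy between the separate, relaxed molecules of the two sides at ωB97M-V/def2-TZVP//B3LYP-D3(BJ)/def2-SVP in the gas phase. The blind forecast of 10.0 kcal/mol for the reaction energy in electronic energy between the separate, relaxed molecules of the two sides at ωB97M-V/def2-TZVP//B3LYP-D3(BJ)/def2-SVP in the gas phase came out 8.7 kcal/mol too low.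

So what do you quote as the barrier? Keep the saddle point and change the kind of energy. Include zero-point energy and you have a barrier of 51.5 kcal/mol in electronic energy with zero-point energy above the reactant at its lowest located minimum at ωB97M-V/def2-TZVP//B3LYP-D3(BJ)/def2-SVP in the gas phase.

What is the enthalpy of activation? It is the heat taken up at constant pressure in going from the reactant to the saddle point. Here you find a barrier of 51.5 kcal/mol in enthalpy above the reactant at its lowest located minimum at ωB97M-V/def2-TZVP//B3LYP-D3(BJ)/def2-SVP in the gas phase.

The harmonic treatment then yields a barrier of 51.8 kcal/mol in free energy (harmonic, 1 atm) above the reactant at its lowest located minimum at ωB97M-V/def2-TZVP//B3LYP-D3(BJ)/def2-SVP in the gas phase. Treat the low modes after Grimme and you have a barrier of 51.6 kcal/mol in free energy (low modes after Grimme, 1 atm) above the reactant at its lowest located minimum at ωB97M-V/def2-TZVP//B3LYP-D3(BJ)/def2-SVP in the gas phase. What of the standard state? The harmonic treatment comes to a barrier of 51.8 kcal/mol in free energy (harmonic, 1 M) above the reactant at its lowest located minimum at ωB97M-V/def2-TZVP//B3LYP-D3(BJ)/def2-SVP in the gas phase. With the Grimme treatment you arrive at a barrier of 51.6 kcal/mol in free energy (low modes after Grimme, 1 M) above the reactant at its lowest located minimum at ωB97M-V/def2-TZVP//B3LYP-D3(BJ)/def2-SVP in the gas phase.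

Now keep the geometries and change the method. The barrier in electronic energy above the reactant at its lowest located minimum in the gas phase, always with the saddle point and the minima on both sides as optimised at B3LYP-D3(BJ)/def2-SVP, comes to 49.3 kcal/mol at B3LYP-D3(BJ)/def2-SVP, 44.5 kcal/mol at B3LYP-D3(BJ)/def2-TZVP, 55.1 kcal/mol at M06-2X/6-31G(d), 51.1 kcal/mol at PBE0-D3(BJ)/def2-TZVP and 54.0 kcal/mol at ωB97M-V/def2-TZVP. Each of the other levels can be set beside the geometry's own. Set against B3LYP-D3(BJ)/def2-SVP, B3LYP-D3(BJ)/def2-TZVP//B3LYP-D3(BJ)/def2-SVP lowers the barrier, counted from the reactant at its lowest located minimum, by 4.8 kcal/mol, both in electronic energy in the gas phase. In the next case, set against B3LYP-D3(BJ)/def2-SVP, PBE0-D3(BJ)/def2-TZVP//B3LYP-D3(BJ)/def2-SVP raises the barrier, counted from the reactant at its lowest located minimum, by 1.8 kcal/mol, both in electronic energy in the gas phase. Finally, set against B3LYP-D3(BJ)/def2-SVP, M06-2X/6-31G(d)//B3LYP-D3(BJ)/def2-SVP raises the barrier, counted from the reactant at its lowest located minimum, by 5.9 kcal/mol, both in electronic energy in the gas phase.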